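What does this step do, `[H]/N=[C:8](\N)[NH:9][C:4](N)=[O:2]>>[H]/N=[C:8](\N)[O:2]/[C:4](N)=[N:9]/[H]`, and how high is its barrier?

At the saddle point of this step, the reacting atoms C8, N9, C4 and O2 form a ring of four atoms. A class here gathers steps in which the same bonds change; in this step a carbon-oxygen bond forms, a carbon-nitrogen bond breaks, a carbon-nitrogen single bond becomes a double bond and a carbon-oxygen double bond becomes a single bond; its fellow members are steps that start from one molecule, from two public data sets, recomputed here. The sorting looks at the changing bonds and at which of them share an atom, at nothing beyond in the molecule; the members hold up to 10 non-hydrogen atoms.

The reactant is one open chain of seven non-hydrogen atoms. N9 links C8 to C4 by single bonds and carries one hydrogen. C8 bears an amino group and, by a double bond, an imino nitrogen with one hydrogen. C4 bears a second amino group and, by a double bond, the carbonyl oxygen O2, which has C4 as its only neighbour. The new bond C8-O2 forms, and N9-C8 breaks. N9-C4 rises to a double bond, and C4-O2 drops to a single bond. Each of the four labelled atoms stands in two of these four changing bonds. In the product, O2 is the new link, singly bonded to C8 and to C4, and N9 is a terminal imino nitrogen on C4 with one hydrogen. Each of the two carbons now bears one amino group, one imino nitrogen and O2.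

The two barriers told here count from the minimum at the reactant end of the path; in this class one molecule passes through the saddle point; all at B3LYP-D3(BJ)/def2-SVP, geometries and harmonic frequencies too, as an ideal gas at 298.15 K and 1 atm. Zero-point energy, thermal enthalpy and entropy all change on the way up; the first two changes, and minus the temperature times the third, make the electronic barrier a free energy of activation. This step's barrier goes from 66.9 kcal/mol in electronic energy to 64.5 kcal/mol in free energy: by -2.4 kcal/mol. Over 111 counted steps of the class: a median correction of -2.3 kcal/mol, -3.1 kcal/mol to -1.1 kcal/mol for four in five; this step's correction lies inside that range. For a further step of the class: its electronic barrier less 2.3 kcal/mol, margin 1.2 kcal/mol: enough in at least four of five counted steps. On this step the rule predicts 64.6 kcal/mol, the calculation finds 64.5 kcal/mol, 0.1 kcal/mol away, inside the margin.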